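How high is the barrier for `CC[N+:6](=[CH2:7])[O-:8].C/[CH:2]=[CH:4]\C1OCCO1>>CC[N:6]1[CH2:7][C@@H:2](C)[C@@H:4](C2OCCO2)[O:8]1`, and how far does that number differ from one level of theory to another?

Start with the bonds that have to be made. C7-C2 forms and O8-C4 forms, and these two new bonds close the ring of the product. C7-N6 drops to a single bond, and C2-C4 drops to a single bond as well. The step drawn here, read from left to right, is a 1,3-dipolar cycloaddition of a nitrone to an alkene. The transition state is exo, and at that saddle point the reacting atoms N6, C7, C2, C4 and O8 form a ring of five atoms.

The saddle point and the minima on both sides were optimised at B3LYP-D3(BJ)/def2-SVP, and every other level is a single point on those geometries. Three questions are open. How high does the saddle point stand at each level? What does each level give for the reaction energy? And how large is each shift against the geometry's own level?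

Take the barriers now, and fix the convention: unless something else is named, barriers are counted from the separated molecules and given in electronic energy, in the gas phase, at B3LYP-D3(BJ)/def2-SVP. The geometry's own level gives a barrier that comes to 3.8 kcal/mol in electronic energy above the separated molecules at B3LYP-D3(BJ)/def2-SVP in the gas phase. The first single point gives a barrier that comes to 13.5 kcal/mol in electronic energy above the separated molecules at B3LYP/def2-SVP//B3LYP-D3(BJ)/def2-SVP in the gas phase. With a change of basis set, the calculation has a barrier that comes to 14.3 kcal/mol in electronic energy above the separated molecules at B3LYP/6-31G(d)//B3LYP-D3(BJ)/def2-SVP in the gas phase. Then comes the second functional, with three basis sets. Its first level shows a barrier that comes to 5.2 kcal/mol in electronic energy above the separated molecules at M06-2X/6-31G(d)//B3LYP-D3(BJ)/def2-SVP in the gas phase. Its second shows a barrier that comes to 8.5 kcal/mol in electronic energy above the separated molecules at M06-2X/6-311+G(d,p)//B3LYP-D3(BJ)/def2-SVP in the gas phase. Its third shows a barrier that comes to 11.3 kcal/mol in electronic energy above the separated molecules at M06-2X/def2-TZVP//B3LYP-D3(BJ)/def2-SVP in the gas phase.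

Now the reaction energies, taken in the same order. The geometry's own level has a -35.2 kcal/mol reaction energy in electronic energy between the separate, relaxed molecules of the two sides at B3LYP-D3(BJ)/def2-SVP in the gas phase. Next in line stands a -26.2 kcal/mol reaction energy in electronic energy between the separate, relaxed molecules of the two sides at B3LYP/def2-SVP//B3LYP-D3(BJ)/def2-SVP in the gas phase. The change of basis set brings a -27.2 kcal/mol reaction energy in electronic energy between the separate, relaxed molecules of the two sides at B3LYP/6-31G(d)//B3LYP-D3(BJ)/def2-SVP in the gas phase. The second functional opens with a -45.9 kcal/mol reaction energy in electronic energy between the separate, relaxed molecules of the two sides at M06-2X/6-31G(d)//B3LYP-D3(BJ)/def2-SVP in the gas phase. Its second level brings a -39.2 kcal/mol reaction energy in electronic energy between the separate, relaxed molecules of the two sides at M06-2X/6-311+G(d,p)//B3LYP-D3(BJ)/def2-SVP in the gas phase. Its third brings a -36.3 kcal/mol reaction energy in electronic energy between the separate, relaxed molecules of the two sides at M06-2X/def2-TZVP//B3LYP-D3(BJ)/def2-SVP in the gas phase.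

That leaves the shifts of the barrier, level by level, in the order used for the barriers themselves. Take the first single point: going from B3LYP-D3(BJ)/def2-SVP to B3LYP/def2-SVP//B3LYP-D3(BJ)/def2-SVP, in electronic energy in the gas phase, raises the barrier, counted from the separated molecules, by 9.7 kcal/mol. For the next one, going from B3LYP-D3(BJ)/def2-SVP to B3LYP/6-31G(d)//B3LYP-D3(BJ)/def2-SVP, in electronic energy in the gas phase, raises the barrier, counted from the separated molecules, by 10.5 kcal/mol. Turning to the second functional, going from B3LYP-D3(BJ)/def2-SVP to M06-2X/6-31G(d)//B3LYP-D3(BJ)/def2-SVP, in electronic energy in the gas phase, raises the barrier, counted from the separated molecules, by 1.4 kcal/mol. With its second basis set, going from B3LYP-D3(BJ)/def2-SVP to M06-2X/6-311+G(d,p)//B3LYP-D3(BJ)/def2-SVP, in electronic energy in the gas phase, raises the barrier, counted from the separated molecules, by 4.7 kcal/mol. With its third, going from B3LYP-D3(BJ)/def2-SVP to M06-2X/def2-TZVP//B3LYP-D3(BJ)/def2-SVP, in electronic energy in the gas phase, raises the barrier, counted from the separated molecules, by 7.5 kcal/mol.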